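`C[C:3]1=[C:2](c2cc(F)cc(F)c2)[C@H:6]2CC[C@@H:8]1[C:9]2=[O:1]`

C6-C9 and C8-C9 have to break and no new bond has to form in `C[C:3]1=[C:2](c2cc(F)cc(F)c2)[C@H:6]2CC[C@@H:8]1[C:9]2=[O:1]>>C[C:3]1=[CH:8]CC[CH:6]=[C:2]1c1cc(F)cc(F)c1.[C-:9]#[O+:1]`. The step drawn here, read from left to right, is a cheletropic loss of carbon monoxide from a cyclic ketone to a diene. The reactant is a bridged bicyclic ketone. Its six-membered carbocycle runs through C2, C3, C8, two methylene groups and C6, with a double bond between C2 and C3, and the carbonyl carbon C9 spans C6 and C8 as a one-atom bridge bearing O1. C6 and C8 are the bridgehead atoms: each bears one hydrogen and is bonded to C9, to one methylene carbon and to an alkene carbon, which is C2 for C6 and C3 for C8. C2 carries a phenyl ring with two fluorine atoms, each meta to the point of attachment, and C3 carries a methyl group. C9 bears no hydrogen, and its three bonds are the two that break and the double bond to O1. With C6-C9 and C8-C9 gone, C9 and O1 make up carbon monoxide, drawn with a formal negative charge on C9 and a formal positive charge on O1, and C9-O1 rises to a triple bond. In the six-membered ring of the organic product, C6-C2 rises to a double bond, C3-C8 rises to a double bond and C2-C3 drops to a single bond. The diene runs C6, C2, C3, C8. A barrier is counted from the reactant at its lowest located minimum; the geometries are those optimised in the gas phase, and a solvent model enters by single-point energies on them; the barriers told here are electronic energies, all at B3LYP-D3(BJ)/def2-SVP. For this step the calculation gives a barrier of 38.5 kcal/mol in a conductor-like polarizable continuum model of acetonitrile and of 39.6 kcal/mol in the SMD (solvation model based on density) continuum model of acetonitrile: the change of model shifts the barrier by +1.1 kcal/mol. In the class as counted, 453 steps, the median shift of the barrier is +1.3 kcal/mol; eight of ten lie between +1.0 kcal/mol and +2.1 kcal/mol; this step is one of the counted; it lies within that span. For a further step that belongs to this class, the barrier in the SMD model of acetonitrile is estimated as the one in the conductor-like model of acetonitrile plus 1.3 kcal/mol; that estimate has a margin of 0.8 kcal/mol (so far does the span reach from its median); what the margin covers is the shift's spread among the counted steps, not a model's error; more than half of the median shift is margin here (0.8 kcal/mol of 1.3 kcal/mol): the direction carries to a further step, the size much less so. Worked through for this step, 38.5 kcal/mol plus 1.3 kcal/mol equals 39.8 kcal/mol; computed in the SMD model of acetonitrile, the barrier is 39.6 kcal/mol; the gap, 0.2 kcal/mol, lies inside the margin; with nothing added the gap would be 1.1 kcal/mol.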